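Looking at `C[N:2]=[C:10]=[N:1]C.C1COC([C:5](=[O:7])[OH:4])O1>>C[NH:2]/[C:10](=[N:1]/C)[O:7][C:5](C1OCCO1)=[O:4]`, the forecaster pictured one cyclic event, with O7 attacking C10 while H4 passed from O4 to N2. The step drawn here, read from left to right, is an addition of a carboxylic acid to a carbodiimide over a ring of six, giving the O-acylisourea. Partner A is `C[N:2]=[C:10]=[N:1]C`, which bears N1, N2 and C10, and partner B is `[O:7]=[C:5]([OH:4])C1OCCO1`, which bears H4, O4, C5 and O7.

What can be read off the drawing before anything is estimated? In partner B, C5 carries O7 as its carbonyl oxygen, O4 as the hydroxyl oxygen that bears H4, and a carbon of the dioxolane ring. In partner A, C10 stands between N1 and N2, and each nitrogen bears a methyl group. On the product side N2 bears the former H4, C10 bears O7, and O4 has become the carbonyl oxygen on C5. Three bonds are at stake: N2-H4 and C10-O7 form, and O4-H4 breaks. In the drawing, N2-C10 drops to a single bond, O7-C5 drops to a single bond, and C5-O4 rises to a double bond.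

The forecaster reasoned that the small methyl groups would leave C10 open to attack. It reasoned that the dioxolane ring should make the acid stronger and O7 a slightly weaker nucleophile. The forecaster expected the proton to be handed over with ease inside the relaxed cyclic arrangement. The light proton was expected to be further on at the saddle point than the heavy atoms closing C10-O7. N2 would already hold H4 quite firmly at that point, and C10-O7 would still be long. The forecaster concluded that the saddle point would lie near the middle of the path. It guessed a barrier typical of cyclic additions with an internal proton relay.

What has to be established first is that a saddle point exists for this motion, and which atoms move in it. The calculation locates one with a single imaginary frequency of 377i cm-1. In that mode, O4-H4 makes up 53% of the stretching of the three forming and breaking bonds in the imaginary mode, and N2-H4 makes up 24% of the stretching of the three forming and breaking bonds in the imaginary mode, and C10-O7 makes up 23% of the stretching of the three forming and breaking bonds in the imaginary mode.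

How close has H4 come to N2 at that point? The optimised structure has N2-H4 measuring 1.14 Å at the transition state. The forecast of 1.35 Å for N2-H4 was 0.21 Å too long. And how close is O7 to C10? The distance there is C10-O7 measuring 2.13 Å. The forecast of 1.85 Å for C10-O7 was 0.28 Å too short. The path ends with N2-H4 measuring 1.02 Å at the product end of the path and C10-O7 measuring 1.42 Å. For the bond that breaks, the path has O4-H4 measuring 1.01 Å at the reactant end of the path and O4-H4 measuring 1.38 Å at the transition state.

Lengths of different bonds need a common scale before they can be set side by side, so what is each bond's order? The bond orders are of Wiberg's kind, in the IAO basis and the charges are IAO charges, at B3LYP-D3(BJ)/def2-SVP. The saddle point carries a bond order of 0.58 for N2-H4 at the transition state, a bond order of 0.21 for C10-O7 and a bond order of 0.29 for O4-H4. Around C5 it has a bond order of 1.46 for C5-O4 and a bond order of 1.45 for O7-C5. How far has each of the three come? N2-H4 stands at 62% of its change in bond order. C10-O7 stands at 23% of its change in bond order. O4-H4 stands at 64% of its change in bond order. The three forming and breaking bonds have made 50% of their change in bond order on average. The blind forecast that the transition state would be central holds: the transition state is central. As for the course of the path, along the path the bonds change in one stage, and along the path N2-H4 changes before C10-O7.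

Does charge pass between the partners, and in which direction? Partner A has given up 0.26 e of charge at the transition state, and partner B has taken up 0.26 e of charge at the transition state. Which pair of frontier orbitals lies closer? The gap from the HOMO of partner A to the LUMO of partner B at B3LYP-D3(BJ)/def2-SVP, 6.4 eV, is smaller than the gap from the HOMO of partner B to the LUMO of partner A at B3LYP-D3(BJ)/def2-SVP, 7.9 eV.

What remains is the price of all this, and the terms of that price have to be fixed. Unless something else is named, an energy here is a free energy (low modes after Grimme, 1 atm) at ωB97M-V/def2-TZVP on geometries from B3LYP-D3(BJ)/def2-SVP in the gas phase, and a barrier is counted from the complex of the two partners. What does it cost to bend each partner into its shape at the saddle point? The electronic distortion energy of partner B at B3LYP-D3(BJ)/def2-SVP in the gas phase, 44.1 kcal/mol, is larger than that of partner A, 13.7 kcal/mol. Against that cost stands an electronic interaction energy of -58.7 kcal/mol between the two distorted partners at the transition state at B3LYP-D3(BJ)/def2-SVP in the gas phase. What does the step yield from end to end? The calculation finds a reaction energy of -5.8 kcal/mol in free energy (low modes after Grimme, 1 atm) between the minima at the two ends of the path at ωB97M-V/def2-TZVP//B3LYP-D3(BJ)/def2-SVP in the gas phase. And how high is the pass itself? Computed for this step is a barrier of 14.9 kcal/mol in free energy (low modes after Grimme, 1 atm) above the complex of the two partners at ωB97M-V/def2-TZVP//B3LYP-D3(BJ)/def2-SVP in the gas phase. The blind forecast of 18.5 kcal/mol for the barrier in free energy (low modes after Grimme, 1 atm) above the complex of the two partners at ωB97M-V/def2-TZVP//B3LYP-D3(BJ)/def2-SVP in the gas phase was 3.6 kcal/mol too high.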